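The step `CC[C:1]#[N+:4][N-:6]c1ccccc1.CC(=O)[C:2]#[CH:7]>>CC[c:1]1[n:4][n:6](-c2ccccc2)[c:2](C(C)=O)[cH:7]1` has to make two bonds, C1-C7 and N6-C2, and no bond is drawn as breaking. As drawn, from left to right, this step is a 1,3-dipolar cycloaddition of a nitrile imine to an alkyne. In `CC[C:1]#[N+:4][N-:6]c1ccccc1`, C1 carries the ethyl group and is triple-bonded to N4, which bears a formal positive charge, while N6 bears a formal negative charge and the phenyl group. In `[CH:7]#[C:2]C(C)=O`, the triple bond C7-C2 links C2, which carries the acetyl group, to the terminal C7, which carries a hydrogen. The drawn product `CC[c:1]1[cH:7][c:2](C(C)=O)[n:6](-c2ccccc2)[n:4]1` holds a five-membered ring. Going round that ring one meets C1, N4, N6, C2 and C7, and C7 closes back onto C1. C1-C7 joins the carbon bearing the ethyl group to the carbon bearing the hydrogen, and N6-C2 joins the nitrogen bearing the phenyl group to the carbon bearing the acetyl group. C1-N4 and C7-C2, triple as drawn in the reactants, are ring bonds in the drawn product, where N4 and N6 carry no formal charge. The phenyl ring and the carbonyl group of the acetyl substituent are drawn alike on both sides. The drawing settles which atoms end up bonded; it is silent on the height of the path and on the sequence of the bond changes.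

Two conventions apply along the path. Read every energy as electronic energy at B3LYP-D3(BJ)/def2-SVP in the gas phase unless the sentence names something else, and every barrier as measured from the complex of the two partners. The bond orders are of Wiberg's kind, in the IAO basis and the charges are IAO charges.

The atoms to watch along the path are C1 with C7 and N6 with C2. In the calculation, at 11% of the stretch of the path in which the bonds change the electronic energy at B3LYP-D3(BJ)/def2-SVP in the gas phase is 4.2 kcal/mol above the complex of the two partners, with C1-C7 at 2.29 Å (bond order 0.22), N6-C2 at 2.70 Å (0.09). Where does the transition state lie? 11% of the stretch of the path in which the bonds change lies before the transition state. Judged by how far the bond changes have come at the transition state, 11% on average (under 40% early, over 60% late), the transition state is early; the per cent of the stretch says where it lies on the way, which is another measure. For the height of that saddle point, the calculation gives a barrier of 4.2 kcal/mol at B3LYP-D3(BJ)/def2-SVP in the gas phase, in electronic energy, above the complex of the two partners. Beside it the calculation also offers a barrier of 6.9 kcal/mol at ωB97M-V/def2-TZVP//B3LYP-D3(BJ)/def2-SVP in the gas phase, in electronic energy, above the complex of the two partners.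

Do C1-C7 and N6-C2 change together or one after the other? Along the path C1-C7 changes before N6-C2. C1-C7 is half changed at 31% of the stretch of the path in which the bonds change, and N6-C2 is half changed at 64% of that stretch.

Attention then turns to N6 and C2, read alongside C1 and C7. At 76% of the stretch of the path in which the bonds change the electronic energy at B3LYP-D3(BJ)/def2-SVP in the gas phase is 51.6 kcal/mol below the complex of the two partners, with C1-C7 at 1.47 Å (bond order 1.11), N6-C2 at 1.79 Å (0.84). The point at 76% of that stretch is not the path's end: its energy stands 49.9 kcal/mol above the minimum at the product end of the path. The step has a -101.5 kcal/mol reaction energy at B3LYP-D3(BJ)/def2-SVP in the gas phase, in electronic energy, between the minima at the two ends of the path.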